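A: Look at `[H]/N=[CH:3]\[CH:5](C)[C:9](N)=[O:1]` as drawn. C3 is an imine carbon, double-bonded to a nitrogen that carries a hydrogen. It is attached to C5, a saturated carbon that also bears a methyl group and the amide carbon C9. C9 carries an amino group and the carbonyl oxygen O1.

B: And the product?

A: `[H]/N=[CH:3]\[O:1]/[C:9](N)=[CH:5]/C`. The imine carbon has moved from carbon to oxygen. C3-O1 forms and C3-C5 breaks. C9-O1 drops to a single bond and C9-C5 rises to a double bond. The four reacting atoms C3, C5, C9 and O1 make up a ring of four atoms in the transition state.

B: What would one say from the structures alone?

A: A forecaster reasoned that a migrating carbon bonded partly to both ends of so small a ring should be costly. It thought that the imine nitrogen and the amino group on C9 would help by spreading charge, but it expected that help to leave the cost of the four-atom ring standing. The barrier was therefore expected to be high.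

B: And the position of the transition state?

A: The forecaster judged that the product arrangement should lie above the amide form. It inferred that the transition state would then stand close to the product end. The forecaster thought that C3-C5 would be the weaker and more polarizable bond, so it expected the cleavage to run ahead of the bond to oxygen. It still pictured a single transition state, and it expected no intermediate on the way.

B: Then set the conventions and walk the path.

A: For the energies, energies are given in electronic energy at B3LYP-D3(BJ)/def2-SVP in the gas phase, unless something else is named, and a barrier is counted from the minimum at the reactant end of the path. For the bonds, by bond order is meant the Wiberg bond order in the IAO basis, by charge the IAO charge.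

B: Where do the two bonds at C3 stand in the middle of the stretch?

A: 50% into the stretch of the path in which the bonds change, the electronic energy at B3LYP-D3(BJ)/def2-SVP in the gas phase stands at 61.3 kcal/mol above the minimum at the reactant end of the path; C3-O1 is 1.75 Å long (bond order 0.49), C3-C5 is 2.08 Å long (0.44).

B: How high is the top itself?

A: The calculation gives a barrier of 61.4 kcal/mol in electronic energy above the minimum at the reactant end of the path at B3LYP-D3(BJ)/def2-SVP in the gas phase. With the second functional on the same geometry it gives a barrier of 64.4 kcal/mol in electronic energy above the minimum at the reactant end of the path at ωB97M-V/def2-TZVP//B3LYP-D3(BJ)/def2-SVP in the gas phase.

B: So, on the height?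

A: The blind forecast of 48.0 kcal/mol for the barrier in electronic energy above the minimum at the reactant end of the path at B3LYP-D3(BJ)/def2-SVP in the gas phase was 13.4 kcal/mol too low.

B: And on where the top lies?

A: The blind forecast that the transition state would be late does not hold: judged by how far the bond changes have come, the transition state is central.

B: Now look beyond the top, at the contact of C3 with the oxygen and at what remains between C3 and its old partner.

A: 75% into the stretch of the path in which the bonds change, the electronic energy at B3LYP-D3(BJ)/def2-SVP in the gas phase stands at 47.1 kcal/mol above the minimum at the reactant end of the path; C3-O1 is 1.50 Å long (bond order 0.84), C3-C5 is 2.29 Å long (0.11).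

B: Is there any resting place along the way?

A: On the shape of the path: the blind forecast that the path would run in one stage holds: the path runs in one stage.

B: That leaves the sequence of the two bonds at C3.

A: On the sequence: the forecast that C3-C5 would change before C3-O1 along the path has the bond orders leaning in its favour: they put C3-C5 slightly ahead, though the lead is not wide enough on every measure for a firm call.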